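What does the barrier of this step come to, and how far does the number differ from one level of theory to the next?

Begin with the ring of atoms in which the bonds change, and with the reaction as drawn: `Br[C:5]([CH:9]=[CH2:2])=[CH2:1].C[Si](C)(C)C[CH:3]=[O:4]>>C[Si](C)(C)C[C@@H:3]1[CH2:2][CH:9]=[C:5](Br)[CH2:1][O:4]1`. At the transition state the reacting atoms C1, C5, C9, C2, C3 and O4 form a ring of six atoms, and the shape is endo. The step drawn here, read from left to right, is a hetero-Diels-Alder reaction of a diene with a heterodienophile. In the drawing C2-C3 forms and C1-O4 forms, so two bonds are new. C3-O4 drops to a single bond, C2-C9 drops to a single bond, C5-C1 drops to a single bond, and C9-C5 rises to a double bond. The bromine stays on C5, and the methylene group that carries the silicon stays on C3.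

The saddle point and the minima on both sides were optimised at B3LYP-D3(BJ)/def2-SVP, and each other level here is a single point on those structures. How high is the barrier at that level, and what is the reaction energy? What do those structures give at the other levels?

Unless something else is named, an energy here is an electronic energy at B3LYP-D3(BJ)/def2-SVP in the gas phase and a barrier is counted from the separated molecules. The calculation gives a 22.3 kcal/mol barrier in electronic energy above the separated molecules at B3LYP-D3(BJ)/def2-SVP in the gas phase. For the whole step there is a reaction energy of -26.2 kcal/mol in electronic energy between the separate, relaxed molecules of the two sides at B3LYP-D3(BJ)/def2-SVP in the gas phase.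

Now take the two single points that share a basis set. One of them has a 30.6 kcal/mol barrier in electronic energy above the separated molecules at B3LYP/6-31G(d)//B3LYP-D3(BJ)/def2-SVP in the gas phase. Beside it stands a reaction energy of -19.5 kcal/mol in electronic energy between the separate, relaxed molecules of the two sides at B3LYP/6-31G(d)//B3LYP-D3(BJ)/def2-SVP in the gas phase. In electronic energy in the gas phase, the change from B3LYP-D3(BJ)/def2-SVP to B3LYP/6-31G(d)//B3LYP-D3(BJ)/def2-SVP raises the barrier, counted from the separated molecules, by 8.3 kcal/mol.

The second of the pair has a 21.7 kcal/mol barrier in electronic energy above the separated molecules at B3LYP-D3(BJ)/6-31G(d)//B3LYP-D3(BJ)/def2-SVP in the gas phase. Its companion for the whole step is a reaction energy of -25.9 kcal/mol in electronic energy between the separate, relaxed molecules of the two sides at B3LYP-D3(BJ)/6-31G(d)//B3LYP-D3(BJ)/def2-SVP in the gas phase. In electronic energy in the gas phase, the change from B3LYP-D3(BJ)/def2-SVP to B3LYP-D3(BJ)/6-31G(d)//B3LYP-D3(BJ)/def2-SVP moves the barrier, counted from the separated molecules, by 0.6 kcal/mol: the two values count as about the same.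

Three single points remain, and they share another basis set. The first of them carries a 27.2 kcal/mol barrier in electronic energy above the separated molecules at B3LYP-D3(BJ)/def2-TZVP//B3LYP-D3(BJ)/def2-SVP in the gas phase. With it goes a reaction energy of -18.3 kcal/mol in electronic energy between the separate, relaxed molecules of the two sides at B3LYP-D3(BJ)/def2-TZVP//B3LYP-D3(BJ)/def2-SVP in the gas phase. In electronic energy in the gas phase, the change from B3LYP-D3(BJ)/def2-SVP to B3LYP-D3(BJ)/def2-TZVP//B3LYP-D3(BJ)/def2-SVP raises the barrier, counted from the separated molecules, by 4.9 kcal/mol.

The next single point brings a 28.7 kcal/mol barrier in electronic energy above the separated molecules at M06-2X/def2-TZVP//B3LYP-D3(BJ)/def2-SVP in the gas phase. For the whole step it has a reaction energy of -26.0 kcal/mol in electronic energy between the separate, relaxed molecules of the two sides at M06-2X/def2-TZVP//B3LYP-D3(BJ)/def2-SVP in the gas phase. In electronic energy in the gas phase, the change from B3LYP-D3(BJ)/def2-SVP to M06-2X/def2-TZVP//B3LYP-D3(BJ)/def2-SVP raises the barrier, counted from the separated molecules, by 6.4 kcal/mol.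

The last of the three brings a 28.6 kcal/mol barrier in electronic energy above the separated molecules at ωB97M-V/def2-TZVP//B3LYP-D3(BJ)/def2-SVP in the gas phase. Its companion is a reaction energy of -26.0 kcal/mol in electronic energy between the separate, relaxed molecules of the two sides at ωB97M-V/def2-TZVP//B3LYP-D3(BJ)/def2-SVP in the gas phase. In electronic energy in the gas phase, the change from B3LYP-D3(BJ)/def2-SVP to ωB97M-V/def2-TZVP//B3LYP-D3(BJ)/def2-SVP raises the barrier, counted from the separated molecules, by 6.3 kcal/mol.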